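I start at the reactant end, where nothing has changed yet. I write the step down: `COC(=O)C[NH2+:7][BH3-:8].C1COC([CH:1]=[O:5])O1>>COC(=O)C[NH:7][BH2:8].C1COC([CH2:1][OH:5])O1`. As drawn, from left to right, this step is a transfer of two hydrogens from an amine borane to a carbonyl group.

I take the left side apart. One molecule is `[BH3-:8][NH2+:7]CC(=O)OC`. Its nitrogen is N7. N7 carries H7 and a chain that ends in a methyl ester. N7 is also joined to the boron B8, and B8 carries H8 among its hydrogens. I mark the formal charges: plus on N7, minus on B8.

The other molecule is `[O:5]=[CH:1]C1OCCO1`. It holds a five-membered ring with two ring oxygens. One ring carbon carries the aldehyde group. In that group C1 is double-bonded to O5, and C1 bears one hydrogen of its own.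

Now the right side. I see `[BH2:8][NH:7]CC(=O)OC` and `[OH:5][CH2:1]C1OCCO1`. Both formal charges are gone. N7 has lost H7, and B8 has lost H8. O5 now bears the former H7. C1 now bears the former H8. So I can name the changes. Two bonds form: H7-O5 and H8-C1. Two bonds break: H7-N7 and B8-H8. C1-O5 drops to a single bond. One hydrogen leaves nitrogen for oxygen, and one leaves boron for carbon. The ring and the ester group stay as drawn.

I need numbers now. What follows is electronic energy at B3LYP-D3(BJ)/def2-SVP in the gas phase, with each barrier counted from the complex of the two partners, wherever nothing else is named. Bond orders are Wiberg bond orders in the IAO basis.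

The atoms to watch are H7 and H8. Once 26% of the stretch of the path in which the bonds change lies behind, the electronic energy at B3LYP-D3(BJ)/def2-SVP in the gas phase has come to 4.5 kcal/mol above the complex of the two partners; H7-O5 measures 1.59 Å (bond order 0.14), H8-C1 measures 1.62 Å (0.22), H7-N7 measures 1.06 Å (0.74), B8-H8 measures 1.28 Å (0.71).

Where does the transition state lie? The transition state comes at 38% of the stretch of the path in which the bonds change.

What do the four bonds show there? Once 38% of the stretch of the path in which the bonds change lies behind, the electronic energy at B3LYP-D3(BJ)/def2-SVP in the gas phase has come to 5.7 kcal/mol above the complex of the two partners; H7-O5 measures 1.42 Å (bond order 0.25), H8-C1 measures 1.39 Å (0.42), H7-N7 measures 1.12 Å (0.63), B8-H8 measures 1.37 Å (0.51).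

How high is that point? The climb comes out in the calculation as a barrier of 5.7 kcal/mol in electronic energy above the complex of the two partners at B3LYP-D3(BJ)/def2-SVP in the gas phase. Right beside it, the computed value is a barrier of 10.0 kcal/mol in electronic energy above the complex of the two partners at ωB97M-V/def2-TZVP//B3LYP-D3(BJ)/def2-SVP in the gas phase.

How far have the bond changes come there? Judged by how far the bond changes have come at the transition state, 35% on average (under 40% early, over 60% late), the transition state is early; the per cent of the stretch says where it lies on the way, which is another measure.

And the two bonds at H8? At the transition state, B8-H8 and H8-C1 are about equally far along.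

The path has a single stage.

Then I look at O5 and C1, the new partners of H7 and H8. Once 95% of the stretch of the path in which the bonds change lies behind, the electronic energy at B3LYP-D3(BJ)/def2-SVP in the gas phase has come to 17.1 kcal/mol below the complex of the two partners; H7-O5 measures 0.97 Å (bond order 0.80), H8-C1 measures 1.11 Å (0.89), H7-N7 measures 1.88 Å (0.07), B8-H8 measures 2.00 Å (0.05).

At 95% of that stretch the path is not yet at its end: the energy there lies 6.2 kcal/mol above the minimum at the product end of the path. The calculation gives a -23.3 kcal/mol reaction energy in electronic energy between the minima at the two ends of the path at B3LYP-D3(BJ)/def2-SVP in the gas phase.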